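`CC[C@H:7]([CH2:1]C(F)(F)F)[O:6][C:9](SC)=[S:8]>>CC/[CH:7]=[CH:1]/C(F)(F)F.CS[C:9](=[O:6])[SH:8]`

`CC[C@H:7]([CH2:1]c1ccco1)[O:6][C:9](SC)=[S:8]>>CC/[CH:7]=[CH:1]/c1ccco1.CS[C:9](=[O:6])[SH:8]`

As drawn, from left to right, either reaction is a Chugaev elimination.

One group is swapped between the two structures: the trifluoromethyl member has a trifluoromethyl group on C1, and the 2-furyl member has a 2-furyl ring on that same carbon. Each starting material is a xanthate, the methyl ester made from a secondary alcohol. C7 is the alcohol carbon; it holds an ethyl group, a hydrogen and O6, and O6 is joined to the thiocarbonyl carbon C9. C9 also holds a methylthio group and is double-bonded to S8. C1 is the methylene carbon next to C7, and H1 is one of its two hydrogens. In both reactions H1-S8 forms, while H1-C1 and C7-O6 break. The reacting atoms H1, C1, C7, O6, C9 and S8 form a ring of six atoms at the transition state. C1-C7 rises to a double bond, O6-C9 rises to a double bond, and C9-S8 drops to a single bond. The swapped group sits directly on C1, a reacting atom. The products are a trans alkene, with the ethyl group on C7 and the swapped group on C1, and a small molecule common to both reactions, in which C9 holds the methylthio group, a double bond to O6, and S8 bearing the former H1.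

No lower barrier is named where the two lie within 1.0 kcal/mol; the two barriers have the same kind of zero: the reactant at its lowest located minimum; the numbers compared are electronic energies in the gas phase; one set of geometries, from B3LYP-D3(BJ)/def2-SVP, serves both levels.

At B3LYP-D3(BJ)/def2-SVP, the trifluoromethyl member has a barrier of 37.4 kcal/mol and the 2-furyl member one of 36.3 kcal/mol; between the two lies a gap of 1.1 kcal/mol, the 2-furyl member being the lower.

At B3LYP-D3(BJ)/def2-TZVP the barrier is 34.1 kcal/mol for the trifluoromethyl member and 34.3 kcal/mol for the 2-furyl member; with 0.2 kcal/mol between the two, the barriers are too close to call.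

The change from B3LYP-D3(BJ)/def2-SVP to B3LYP-D3(BJ)/def2-TZVP moves the trifluoromethyl member's barrier by -3.3 kcal/mol and the 2-furyl member's by -2.0 kcal/mol; with its sign, as the 2-furyl member's barrier less the trifluoromethyl member's, the gap reads -1.1 kcal/mol and then +0.2 kcal/mol: a move of 1.3 kcal/mol.

Taking the counted pairs of the class together, 119 pairs of 134 reactions, a gap moves by 0.7 kcal/mol in the median where a barrier moves by 1.9 kcal/mol (sizes alone), and by 1.3 kcal/mol or less in eight pairs of ten; 86 of the pairs have a gap that is called at B3LYP-D3(BJ)/def2-SVP: at B3LYP-D3(BJ)/def2-TZVP the order is kept in 64 of these, turned round in none and too close to call in 22; this pair is among those counted.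

As for a further pair of this class, carry the gap over from B3LYP-D3(BJ)/def2-SVP to B3LYP-D3(BJ)/def2-TZVP unchanged and allow 1.3 kcal/mol, which covers eight cases of ten; a barrier by itself moves by 1.9 kcal/mol in the median, at least twice as far as a gap (0.7 kcal/mol); what is counted is what the change of level does to a pair's gap, not the error of either level.

This pair's gap moves by 1.3 kcal/mol, within the allowance of 1.3 kcal/mol; and the order that is called at B3LYP-D3(BJ)/def2-SVP cannot be called at B3LYP-D3(BJ)/def2-TZVP.

How often such an estimate holds was counted on some computed cases of the class; for further cases it may hold less often.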